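What happens when fluoroketene meets ethyl vinyl ether, and what can I say about the barrier of this step?

Let us start from the drawing: `O=[C:2]=[CH:1]F.CCO[CH:7]=[CH2:3]>>CCO[C@@H:7]1[C:2](=O)[C@@H:1](F)[CH2:3]1`. As drawn, from left to right, this step is a [2+2] cycloaddition of a ketene with an alkene to a cyclobutanone.

On the ketene, C1 carries a fluorine and a hydrogen, and its neighbour C2 carries the oxygen. On the ether, C7 carries the ethoxy group and a hydrogen, and C3 is a methylene end. Two bonds form: C1-C3 forms, linking the fluorine-bearing carbon to the methylene end, and C2-C7 forms, linking the central ketene carbon to the ethoxy-bearing carbon. C1-C2 drops to a single bond, and C7-C3 drops to a single bond. In the product, C2 is the ketone carbon, with C1 and C7 as its ring neighbours, and C3 lies between C1 and C7. C1 and C7 are drawn as stereocentres, each with a set configuration.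

Each barrier stands above the separated molecules; the structures are the gas-phase ones throughout, and a solvent model is laid on them in single-point calculations; every barrier here is an electronic energy at B3LYP-D3(BJ)/def2-SVP. For this step a barrier of 10.8 kcal/mol in the gas phase stands beside one of 9.3 kcal/mol in a conductor-like polarizable continuum model of toluene: a change of -1.5 kcal/mol. Looking at all 79 counted steps of this class, a median shift of -1.7 kcal/mol is found, and a span of -3.1 kcal/mol to -0.9 kcal/mol for eight of ten; this step, itself counted, lies within that span. With a further step of the class in view, the estimate of the barrier in the conductor-like model of toluene is the value in the gas phase less 1.7 kcal/mol, the margin being 1.4 kcal/mol, the span's greatest distance from the median; the margin is on the shift alone, not on how true the continuum model is; with 1.4 kcal/mol of margin on 1.7 kcal/mol, eight cases of ten share the sign of the shift, while its size runs from -3.1 kcal/mol to -0.9 kcal/mol. This step's barrier by the rule is 10.8 kcal/mol less 1.7 kcal/mol, which is 9.1 kcal/mol; the barrier computed in the conductor-like model of toluene is 9.3 kcal/mol, so that 0.2 kcal/mol lies between the two, inside the margin; without the 1.7 kcal/mol of the rule the gap is 1.5 kcal/mol.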